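`CC(C)[N+:5](=[CH2:3])[B-:6](F)(F)[CH2:4]/[CH:1]=[CH:9]/C>>CC(C)[N:5]([CH2:3][C@H:9](C)[CH:1]=[CH2:4])[B:6](F)F`

`C/[CH:9]=[CH:1]/[CH2:4][B-:6](F)(F)[N+:5](C1CC1)=[CH2:3]>>C[C@H:9]([CH2:3][N:5](C1CC1)[B:6](F)F)[CH:1]=[CH2:4]`

One class holds both reactions shown: taken from left to right as drawn, either one is a transfer of the allyl group from boron to the imine carbon within the adduct of an allylborane with an imine, over a ring of six, giving an aminoborane.

The single change between the two structures is the group on N5: an isopropyl group in the isopropyl member, a cyclopropyl group in the cyclopropyl member. The left-hand side of each reaction is one molecule, the adduct. In it N5 carries a formal positive charge, is doubly bonded to the methylene carbon C3 and singly bonded to B6. B6 carries a formal negative charge and two fluorines, and it holds a chain that runs from the methylene carbon C4 to the alkene carbons C1 and C9, with a methyl group on C9. The right-hand side of each reaction is again one molecule, the aminoborane, and it has no formal charges. For both members, C9-C3 is the new bond that the right-hand side has, and C4-B6 is lost. C1-C4 rises to a double bond, giving a terminal vinyl group on C9, while C9-C1 and N5-C3 each drop to a single bond. On each side the changed group sits on N5, an atom whose bond to C3 changes. The atoms C3 and B6 are next to N5, and C9 and C4 lie further off.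

A reaction energy is, for both members, the difference between the reactant and the product, each at its lowest located minimum, left-hand side subtracted from right-hand side; the four numbers rest on the structures optimised at B3LYP-D3(BJ)/def2-SVP; a difference of 1.0 kcal/mol or less is too close to call; above that, the lower reaction energy is the more negative or less positive one; neither the kind of energy nor the medium changes: each number is an electronic reaction energy in the gas phase.

At B3LYP-D3(BJ)/def2-SVP the reaction energy of the isopropyl member is -21.1 kcal/mol and that of the cyclopropyl member -23.2 kcal/mol, so that the cyclopropyl member lies 2.1 kcal/mol lower.

For the reaction energy at ωB97M-V/def2-TZVP the calculation returns -22.6 kcal/mol for the isopropyl member and -25.7 kcal/mol for the cyclopropyl member; the difference comes to 3.1 kcal/mol, and the lower value belongs to the cyclopropyl member.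

Run the cyclopropyl member's reaction forwards and the isopropyl member's backwards, on paper: the energy of that exchange is the cyclopropyl member's reaction energy less the isopropyl member's.

The isopropyl member's reaction energy shifts by -1.5 kcal/mol between B3LYP-D3(BJ)/def2-SVP and ωB97M-V/def2-TZVP; the cyclopropyl member's shifts by -2.5 kcal/mol; with its sign, the difference is -2.1 kcal/mol before and -3.1 kcal/mol after the change, 1.0 kcal/mol apart.

The count for this class covers 182 pairs built from 134 reactions: signs aside, the median is 0.6 kcal/mol for a reaction energy's shift and 0.6 kcal/mol for a difference's change, and 1.0 kcal/mol bounds the change in eight pairs out of ten; of 102 pairs with a lower member at B3LYP-D3(BJ)/def2-SVP, that member is still the lower at ωB97M-V/def2-TZVP in 89, the other one in none, and the call is too close in 13; this pair is one of the pairs counted for the class.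

Given a further pair from this class, the difference at B3LYP-D3(BJ)/def2-SVP serves as the estimate at ωB97M-V/def2-TZVP, to within 1.0 kcal/mol eight times out of ten; the lower member stays the lower in 89 of 102 pairs that can be ranked; in this class one reaction energy alone shifts no more than a difference changes: 0.6 kcal/mol against 0.6 kcal/mol in the median; what is measured is the change of level, not the error of either level.

This pair: a change of 1.0 kcal/mol in the difference, within the 1.0 kcal/mol that covers eight pairs in ten; the cyclopropyl member stays the lower member, at B3LYP-D3(BJ)/def2-SVP and at ωB97M-V/def2-TZVP.

How often such an estimate holds was counted on some computed cases of the class; for further cases it may hold less often.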